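`N#Cc1cccc([C@@H:3]2[CH:2]=[CH:7][O:4]2)c1`

Bonds to track on this one: O4-C3, O4-C7, C2-C3 and C7-C2, in `N#Cc1cccc([C@@H:3]2[CH:2]=[CH:7][O:4]2)c1>>N#Cc1cccc(/[CH:3]=[CH:2]/[CH:7]=[O:4])c1`.

The step drawn here, read from left to right, is a four-electron ring opening of a 2H-oxete.

The left side is a ring of four atoms, C3, C2, C7 and O4, with its one double bond drawn between C2 and C7 and O4 as the ring's oxygen. C3 is the ring's saturated carbon: it carries a hydrogen and an aryl group, a benzene ring with a cyano group meta to the point of attachment, and it is the one stereocentre of the molecule. C2 and C7 each carry one hydrogen. The right side is an open chain, an unsaturated aldehyde: C7 is the aldehyde carbon, O4 its oxygen, and C3 and C2 the two alkene carbons, with the aryl group on C3. O4-C3 breaks, which opens the ring and leaves O4 bonded to C7 alone. No pair of atoms that stands apart on the left is bonded on the right. What is new on the right is two double bonds: O4-C7 rises to a double bond and C2-C3 rises to a double bond. C7-C2 drops to a single bond. The stereocentre at C3 is gone on the right, and the new alkene is drawn trans, with the aryl group and C7 on opposite sides of C2-C3.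

In this class one molecule becomes another; both reaction energies are taken between the reactant and the product, each at its lowest located minimum, the reactant side's energy being taken off the product side's; the geometries, the harmonic frequencies and the energies all come from one level, B3LYP-D3(BJ)/def2-SVP in the gas phase. The electronic reaction energy of this step, -33.0 kcal/mol, becomes -33.4 kcal/mol with zero-point energy: the correction amounts to -0.4 kcal/mol. Zero-point energy is what vibrations hold even at absolute zero; as many molecules leave as entered, and what changes is how stiff the vibrations are. Taking every class together, over 14,077 computed steps in which one molecule becomes another, none larger than 26 non-hydrogen atoms, the median of the corrections is 0.0 kcal/mol and four in five fall between -0.9 kcal/mol and +1.8 kcal/mol; where no class is known, nothing is added to the electronic reaction energy; keep a margin of 1.8 kcal/mol. For the 319 steps counted in this class alone the correction has a median of -0.5 kcal/mol and spans -0.9 kcal/mol to -0.2 kcal/mol in four cases of five; the step told here stands inside that range. To estimate the reaction energy with zero-point energy of a further step of this class, take 0.5 kcal/mol off its electronic reaction energy and allow 0.4 kcal/mol (how far that range reaches from its median); the margins told here describe the correction's spread, not the reaction energy's accuracy. On this step the coarser rule adds nothing: -33.0 kcal/mol against -33.4 kcal/mol computed, 0.4 kcal/mol apart, inside the coarser rule's margin of 1.8 kcal/mol. By the class's rule the estimate is -33.0 kcal/mol less 0.5 kcal/mol, or -33.5 kcal/mol: a gap of 0.1 kcal/mol to the computed -33.4 kcal/mol, inside that rule's margin of 0.4 kcal/mol; of the two the class's rule lands nearer.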